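How far along its path does the saddle point lie when this cyclic nitrone adds to this imine, and does the step go with the others of its class?

The place to begin is the drawing, `C1C[N+:2]([O-:1])=[CH:7]C1.C[N:5]=[CH2:6]>>C[N:5]1[C@@H:7]2CCC[N:2]2[O:1][CH2:6]1`, where the atoms that react carry labels, so look at what sits on them. In the nitrone, `[O-:1][N+:2]1=[CH:7]CCC1`, O1 is bonded to N2 and to nothing else, and it carries the formal negative charge, while N2 carries the formal positive charge. N2 sits in a five-membered ring, bonded on one side to a ring methylene group and on the other, by its double bond, to C7. C7 bears one hydrogen and a further ring methylene group. The imine, `[CH2:6]=[N:5]C`, has a methyl group on N5 and two hydrogens on C6, a methylene end with no other substituent.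

The step drawn here, read from left to right, is a 1,3-dipolar cycloaddition of a nitrone to an imine.

Now read across the arrow. Two bonds form: C7-N5 joins the nitrone carbon to the imine nitrogen, and O1-C6 joins the nitrone oxygen to the methylene end of the imine. C7-N2 drops to a single bond, and N5-C6 drops to a single bond. O1-N2 is drawn as a single bond on both sides. The formal charges on O1 and N2 are gone in the product, `C[N:5]1[CH2:6][O:1][N:2]2CCC[C@@H:7]12`. There C7 bears N5, N2, one hydrogen and a ring methylene group, and it is a stereocentre. The methyl group remains on N5, and C6 is a methylene group between O1 and N5. The five-membered ring of the nitrone remains, and a second five-membered ring, made of N5, C7, N2, O1 and C6, shares the C7-N2 bond with it.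

The path in question runs through an endo saddle point, where the reacting atoms form a ring of five atoms. It was followed from that saddle point down to both ends.

How far a bond has come means the share that it has made of its change in Wiberg bond order between the path's two ends; energies are electronic, at B3LYP-D3(BJ)/def2-SVP, in the gas phase, counted from the complex of the two partners.

The step has a barrier of 13.7 kcal/mol and a reaction energy of -12.0 kcal/mol.

The saddle point in numbers: C7-N5 1.95 Å (bond order 0.46) and O1-C6 2.03 Å (bond order 0.39).

At the saddle point the two forming bonds have come 42% of their way on the mean; its class, 39 steps computed alike, has a median of 44%, with eight of ten from 39% to 47%: this step lies inside that span.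

Of these steps the half with a reaction energy of -12.6 kcal/mol or under has its saddle points at a median of 43%, the other half at 46%: in this class the bonds have come less far at the saddle points of the more downhill steps; this step is of the less downhill half.

Three classes computed alike, in the order of their median reaction energies, each with that median and with the median of how far the bonds have come at its saddle points: an addition of a singlet carbene to an alkyne (a cyclopropene forms), 83 steps: -66.5 kcal/mol, 25%; this step's class, 39 steps: -12.6 kcal/mol, 44%; a 1,3-dipolar cycloaddition of nitrous oxide to an alkene, 75 steps: +0.9 kcal/mol, 42%.

Within 5 points of the median of this step's class: there lie eight of ten or more of its steps, and so much a next step of the class has to allow for; less far the more downhill that next step is. At the more reliable ωB97M-V/def2-TZVP the median reaction energy for the 1,3-dipolar cycloaddition of nitrous oxide to an alkene would be about -5 kcal/mol in place of +0.9 kcal/mol, so over half of the steps counted for it are downhill, not uphill.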